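In `CC[CH:5]=[N+:2]=[N-:1].C[C:3]#[C:4]C1CCC1>>CC[C@@H:5]1[N:2]=[N:1][C:4](C2CCC2)=[C:3]1C`, an ethyl group sits on the diazo carbon C5, a methyl group on the alkyne carbon C3 and a cyclobutyl ring on the alkyne carbon C4. The diazo chain runs from C5 through the central nitrogen N2 to the terminal nitrogen N1. Two bonds form, C5-C3 and N1-C4. The drawn product is a five-membered ring of C5, N2, N1, C4 and C3, with a double bond between N2 and N1 and another between C3 and C4.

As drawn, from left to right, this step is a 1,3-dipolar cycloaddition of a diazo compound to an alkyne.

From these structures alone, one would expect some resistance to this ring closure. The forecaster reasoned that the alkyne had no group to lower its empty orbital and that the frontier gap would be fairly large. The ethyl group on C5 would raise the filled orbital of the diazo compound only somewhat. Substitution at both alkyne carbons should resist the approach of the dipole at both forming bonds. The forecaster judged that this unbiased alkyne would give a barrier above that of a terminal or activated one.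

For the energy of the whole step, the forecaster expected a negative reaction energy. The forecaster reasoned that two strong sigma bonds would replace two weaker pi bonds and that the diazo compound would lose its dipolar character. The loss of alkyl stabilization on C5 was thought to temper this.

How high is the climb, then? What follows is electronic energy at ωB97M-V/def2-TZVP on geometries from B3LYP-D3(BJ)/def2-SVP in the gas phase, with each barrier counted from the separated molecules, wherever nothing else is named. The transition state, in which the reacting atoms form a ring of five, gives a barrier that comes to 16.8 kcal/mol above the separated molecules, in electronic energy at ωB97M-V/def2-TZVP//B3LYP-D3(BJ)/def2-SVP in the gas phase. On the height of this climb, the blind forecast of 24.0 kcal/mol for the barrier in electronic energy above the separated molecules at ωB97M-V/def2-TZVP//B3LYP-D3(BJ)/def2-SVP in the gas phase turned out 7.2 kcal/mol too high.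

What do other levels give for the same saddle point? On the geometries optimised at B3LYP-D3(BJ)/def2-SVP, the saddle point's and those of the minima on both sides, the barrier in electronic energy above the separated molecules in the gas phase comes to 13.5 kcal/mol at B3LYP-D3(BJ)/def2-SVP, 11.9 kcal/mol at B3LYP-D3(BJ)/6-31G(d), 16.6 kcal/mol at M06-2X/6-311+G(d,p), 19.0 kcal/mol at ωB97X-D/def2-TZVP and 16.8 kcal/mol at ωB97M-V/def2-TZVP. Each of them can be put against the level on which the geometries were optimised. In the first of three comparisons, set against B3LYP-D3(BJ)/def2-SVP, B3LYP-D3(BJ)/6-31G(d)//B3LYP-D3(BJ)/def2-SVP lowers the barrier, counted from the separated molecules, by 1.6 kcal/mol; both barriers are in electronic energy in the gas phase. In the second, set against B3LYP-D3(BJ)/def2-SVP, M06-2X/6-311+G(d,p)//B3LYP-D3(BJ)/def2-SVP raises the barrier, counted from the separated molecules, by 3.1 kcal/mol; both barriers are in electronic energy in the gas phase. In the third, set against B3LYP-D3(BJ)/def2-SVP, ωB97X-D/def2-TZVP//B3LYP-D3(BJ)/def2-SVP raises the barrier, counted from the separated molecules, by 5.5 kcal/mol; both barriers are in electronic energy in the gas phase.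

Past the saddle point, the step ends in the drawn ring. The calculation finds a reaction energy that comes to -58.9 kcal/mol between the separate, relaxed molecules of the two sides, in electronic energy at ωB97M-V/def2-TZVP//B3LYP-D3(BJ)/def2-SVP in the gas phase. The blind forecast of -52.0 kcal/mol for the reaction energy in electronic energy between the separate, relaxed molecules of the two sides at ωB97M-V/def2-TZVP//B3LYP-D3(BJ)/def2-SVP in the gas phase turned out 6.9 kcal/mol too high. The path has a reaction energy that comes to -53.4 kcal/mol between the minima at the two ends of the path, in electronic energy at ωB97M-V/def2-TZVP//B3LYP-D3(BJ)/def2-SVP in the gas phase. Beside it stands a reaction energy that comes to -49.1 kcal/mol between the minima at the two ends of the path, in electronic energy at B3LYP-D3(BJ)/def2-SVP in the gas phase.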